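Notes to self on this step. The forecaster worked from the drawing alone: it saw the structures, the bonds that change, the level, the medium and what was asked, while every result of the calculation stayed hidden from it.

The step as drawn, left to right: `COC(=O)[c:6]1oc(=O)[cH:5][cH:3][cH:8]1.CO[C:2]#[C:7]C>>COC(=O)[C@@:6]12OC(=O)[C@@H:5]([CH:3]=[CH:8]1)[C:2](OC)=[C:7]2C`. As drawn, from left to right, this step is a Diels-Alder reaction of a 2-pyrone with an alkyne. Partner A is `COC(=O)[c:6]1[cH:8][cH:3][cH:5]c(=O)o1`, which bears C3, C5, C6 and C8, and partner B is `C[C:7]#[C:2]OC`, which bears C2 and C7.

Reading the drawing: the ring of partner A has six atoms. C6 carries the ester group and is bonded to the ring oxygen, and C5 is bonded to the lactone carbonyl carbon. C3 and C8 link C5 to C6 along the other side of the ring. In partner B a triple bond joins C2, which carries the methoxy group, to C7, which carries the methyl group. Two bonds form, C5-C2 and C6-C7, and a bicyclic lactone closes.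

The forecaster reasoned that the lactone carbonyl and the ester group would pull density out of the ring. It reasoned that the methoxy group would push density along the triple bond onto C7. The forecaster concluded that C7 would attack C6, the terminus with the ester group beside the ring oxygen. C2 would take up charge and bond to C5, where the enolate-like fragment could carry negative charge. The forecaster expected C6-C7 to be the tight contact at the transition state, as the bond between the best donor and acceptor centres. C5-C2 should lag behind it, with C2 still close to a methoxy-stabilized cationic centre. The forecaster thought that disturbing the pyrone ring would cost energy. It reasoned that the match with the methoxy alkyne would bring the barrier down. With one bond quite formed and the other barely started, the transition state would be central overall.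

Now the calculation, one item at a time. The saddle point carries a single imaginary frequency of 451i cm-1. Take the new bond at C5: the optimised structure has a C5-C2 distance of 2.14 Å at the transition state. The forecast of 2.70 Å for C5-C2 came out 0.56 Å too long. At the ester-bearing terminus the same structure shows a C6-C7 distance of 2.40 Å. The forecast of 2.15 Å for C6-C7 came out 0.25 Å too short. The product end of the path has a C5-C2 distance of 1.53 Å at the product end of the path and a C6-C7 distance of 1.55 Å.

Next, the frontier orbitals of the free partners. The gap from the HOMO of partner A to the LUMO of partner B at B3LYP-D3(BJ)/def2-SVP, 8.4 eV, is larger than the gap from the HOMO of partner B to the LUMO of partner A at B3LYP-D3(BJ)/def2-SVP, 3.6 eV.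

Energies come after that. Energies are given in electronic energy at ωB97M-V/def2-TZVP//B3LYP-D3(BJ)/def2-SVP in the gas phase, unless something else is named, and a barrier is counted from the complex of the two partners. Bending each partner into its saddle-point shape has a price: the electronic distortion energy of partner A at B3LYP-D3(BJ)/def2-SVP in the gas phase, 18.2 kcal/mol, and that of partner B, 17.6 kcal/mol, are about the same. Set against this stands an electronic interaction energy of -18.2 kcal/mol between the two distorted partners at the transition state at B3LYP-D3(BJ)/def2-SVP in the gas phase. The 18.2 kcal/mol of electronic energy to distort partner A, the 17.6 kcal/mol of electronic energy to distort partner B and the electronic interaction energy of -18.2 kcal/mol between them add up to the barrier of 17.6 kcal/mol in electronic energy above the separated molecules at B3LYP-D3(BJ)/def2-SVP in the gas phase. The climb comes out as a 29.5 kcal/mol barrier in electronic energy above the complex of the two partners at ωB97M-V/def2-TZVP//B3LYP-D3(BJ)/def2-SVP in the gas phase. The blind forecast of 19.0 kcal/mol for the barrier in electronic energy above the complex of the two partners at ωB97M-V/def2-TZVP//B3LYP-D3(BJ)/def2-SVP in the gas phase came out 10.5 kcal/mol too low. For the whole step the calculation has a -36.6 kcal/mol reaction energy in electronic energy between the minima at the two ends of the path at ωB97M-V/def2-TZVP//B3LYP-D3(BJ)/def2-SVP in the gas phase.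

Last item: the state of the bonds at the saddle point. The bond orders are of Wiberg's kind, in the IAO basis and the charges are IAO charges, at B3LYP-D3(BJ)/def2-SVP. The two new contacts appear as C5-C2 with a bond order of 0.34 at the transition state and C6-C7 with a bond order of 0.26. C5-C2 stands at 36% of its change in bond order, and C6-C7 stands at 27% of its change in bond order. On average the two forming bonds stand at 32% of their change in bond order, with a synchronicity of 0.87 at the transition state. Along the path the bonds change in one stage. On the look of the transition state, the blind forecast that the transition state would be central does not hold: the transition state is early.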